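On seeing this five-membered ring, the forecaster pictured one concerted event: both carbon-sulfur bonds would lengthen together, and the sulfur would leave with its two oxygens. The reactant is `O=[S:5]1(=O)[CH2:7][CH:2]=[CH:4][C@@H:8]1C1CCC1`, and the products are `O=[S:5]=O` and `[CH2:7]=[CH:2]/[CH:4]=[CH:8]/C1CCC1`. In the ring, S5 is bonded to C7 and C8, C2 and C4 share the double bond, C7 is a methylene carbon, and C8 carries the cyclobutyl ring. C7-S5 and C8-S5 break, C7-C2 and C4-C8 rise to double bonds, and C2-C4 drops to a single bond.

The two breaking bonds were expected to differ. The forecaster reasoned that the extra alkyl substitution at C8 would stabilise developing radical or allylic character at that carbon. C8-S5 should therefore run ahead of C7-S5, and the forecaster expected C8-S5 to be the longer of the two at the transition state, with both stretched beyond their normal bonded lengths. The forecaster judged these carbon-sulfur bonds to be fairly strong, and it reasoned that the extrusion would require thermal activation. The alkyl group at C8 should help only slightly. A step uphill in electronic energy should have a transition state neither very early nor very late, and the forecaster judged it central. The forecaster pictured both bonds stretched and the diene only partly planar at that point.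

The path runs in one stage, through a saddle point with a single imaginary frequency of 307i cm-1. Barriers are counted from the minimum at the reactant end of the path; unless something else is named they are given in electronic energy, in the gas phase, at ωB97M-V/def2-TZVP//B3LYP-D3(BJ)/def2-SVP. The extrusion has a 30.9 kcal/mol barrier in electronic energy above the minimum at the reactant end of the path at ωB97M-V/def2-TZVP//B3LYP-D3(BJ)/def2-SVP in the gas phase. The blind forecast of 35.0 kcal/mol for the barrier in electronic energy above the minimum at the reactant end of the path at ωB97M-V/def2-TZVP//B3LYP-D3(BJ)/def2-SVP in the gas phase was 4.1 kcal/mol too high. The overall step comes to a reaction energy of 12.0 kcal/mol in electronic energy between the minima at the two ends of the path at ωB97M-V/def2-TZVP//B3LYP-D3(BJ)/def2-SVP in the gas phase.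

The ring carries C7-S5 at 1.84 Å at the reactant end of the path and C8-S5 at 1.87 Å. The saddle point has C7-S5 at 2.28 Å at the transition state. The forecast of 2.35 Å for C7-S5 was 0.07 Å too long, which counts as a hit. On the side of the cyclobutyl ring, the optimised structure has C8-S5 at 2.38 Å. The forecast of 2.55 Å for C8-S5 was 0.17 Å too long. The motion across the saddle point divides between the two bonds: C7-S5 makes up 64% of the stretching of the two breaking bonds in the imaginary mode, and C8-S5 makes up 36% of the stretching of the two breaking bonds in the imaginary mode.

Two further measures come in here: by bond order is meant the Wiberg bond order in the IAO basis, by charge the IAO charge, at B3LYP-D3(BJ)/def2-SVP. The breaking bonds appear as C7-S5 with a bond order of 0.36 at the transition state and C8-S5 with a bond order of 0.31. Within the carbon frame stand C7-C2 with a bond order of 1.37, C4-C8 with a bond order of 1.37 and C2-C4 with a bond order of 1.50. S5 carries a charge of 1.88 e on S5 at the reactant end of the path, then a charge of 1.49 e on S5 at the transition state. C8 carries a charge of -0.28 e on C8 at the reactant end of the path, then a charge of -0.14 e on C8 at the transition state. C7 carries a charge of -0.44 e on C7 at the reactant end of the path, then a charge of -0.34 e on C7 at the transition state. C7-S5 has made 52% of its change in bond order, and C8-S5 has made 60% of its change in bond order. On average the two breaking bonds stand at 56% of their change in bond order. On the position of the saddle point, the blind forecast that the transition state would be central holds: the saddle point is central.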